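`C/[N+:4]([CH2-:6])=[CH:5]\[C:2](C)=O.c1ccc([C:1]#[CH:8])nc1>>C[N:4]1[CH2:6][CH:8]=[C:1](c2ccccn2)[C@@H:5]1[C:2](C)=O`

`C=C/[CH:5]=[N+:4](\C)[CH2-:6].c1ccc([C:1]#[CH:8])nc1>>C=C[C@H:5]1[N:4](C)[CH2:6][CH:8]=[C:1]1c1ccccn1`

Taken from left to right as drawn, each of the two reactions is a 1,3-dipolar cycloaddition of an azomethine ylide to an alkyne.

One group separates the two structures: the acetyl member carries an acetyl group on C5, and the vinyl member carries a vinyl group on C5. The left-hand side of each reaction holds two molecules. One is the azomethine ylide, a chain of C5, N4 and C6. In it, N4 bears a methyl group and a formal positive charge and has a double bond to C5, C6 is a methylene end with a formal negative charge, and C5 bears one hydrogen besides the varied group. The other molecule is an alkyne with the triple bond C1-C8, in which C1 bears a pyridyl group and C8 bears a hydrogen.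

The right-hand side of each reaction holds one molecule, a ring of five atoms: N4, C5, C1, C8 and C6. In both members, two new bonds close this ring: C5-C1 and C6-C8. C1-C8 is a double bond on the right-hand side, the bond between N4 and C5 is single, and the formal charges on N4 and C6 are gone. No pair of atoms bonded on the left-hand side is parted on the right-hand side.

The varied group is bonded directly to C5 on both sides, and C5 is an atom that gains a new bond. In the acetyl member, the carbonyl carbon C2 is the atom attached to C5. In the ring, the varied group stands on the carbon between N4 and C1, and C1 bears the pyridyl group.

One definition serves both members: right-hand side less left-hand side, taken between the separate, relaxed molecules of the two sides; structures are not part of the comparison: reactants and products are those optimised at B3LYP-D3(BJ)/def2-SVP for both levels; reaction energies are ranked with their signs, the more negative being the lower, and not ranked at 1.0 kcal/mol or less apart; the four reaction energies are electronic energies, computed for the gas phase. The acetyl member's reaction energy at M06-2X/def2-TZVP amounts to -73.1 kcal/mol, the vinyl member's to -79.8 kcal/mol; the difference comes to 6.7 kcal/mol, and the lower value belongs to the vinyl member. At ωB97M-V/def2-TZVP, -79.1 kcal/mol is computed as the reaction energy of the acetyl member, -86.4 kcal/mol as that of the vinyl member; the two differ by 7.3 kcal/mol, with the vinyl member the lower. The difference, the vinyl member's reaction energy less the acetyl member's, is itself a reaction energy: that of a formal exchange, the vinyl member's reaction run forwards and the acetyl member's run backwards. As the level changes, the acetyl member's reaction energy shifts by -6.0 kcal/mol, the vinyl member's by -6.6 kcal/mol; the difference was -6.7 kcal/mol and becomes -7.3 kcal/mol: a change of 0.6 kcal/mol. In this class, where 876 pairs of 582 reactions are counted, the median sizes are 5.6 kcal/mol for the shift of a reaction energy and 0.4 kcal/mol for the change of a difference; in eight pairs out of ten the change stays at 0.9 kcal/mol or less; 762 pairs can be ranked at M06-2X/def2-TZVP, and at ωB97M-V/def2-TZVP the ranking is unchanged in 750, reversed in none and lost, as too close, in 12; the pairs counted for the class include this pair. Looking ahead to the next pair of this class, the difference at ωB97M-V/def2-TZVP can be put equal to the one at M06-2X/def2-TZVP, a rule that is off by 0.9 kcal/mol or less eight times out of ten; the lower member stays the lower in 750 of 762 pairs that can be ranked; one reaction energy alone shifts by 5.6 kcal/mol in the median, at least double the 0.4 kcal/mol of a difference; what is measured is the change of level, not the error of either level. For this pair the rule is off by 0.6 kcal/mol, a miss within the 0.9 kcal/mol that covers eight pairs in ten; the ranking is the same both times: the vinyl member lies lower at M06-2X/def2-TZVP and at ωB97M-V/def2-TZVP.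

How often such an estimate holds was counted on some computed cases of the class; for further cases it may hold less often.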